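Take the reaction as drawn, `Cl[C:7]1=[CH:9]C[CH:8]=[CH:5]1.C/[N:6]=[CH:3]/c1cccc(C#N)c1>>C[N:6]1[C@@H:8]2C[C@@H:9]([C:7](Cl)=[CH:5]2)[C@@H:3]1c1cccc(C#N)c1`, and look at what stands on the reacting atoms. In the five-membered ring, C7 carries the chlorine, and C9 stands right next to it. C8 and C9 each carry one hydrogen, and a methylene group links them. C5 lies between C7 and C8 and also carries one hydrogen. On the other partner, N6 carries a methyl group, while C3 carries one hydrogen and a phenyl ring with a cyano group in the meta position.

What must change? C9-C3 forms, and C8-N6 forms. C3-N6 drops to a single bond, C9-C7 drops to a single bond, C5-C8 drops to a single bond, and C7-C5 rises to a double bond. In the product, N6 is bonded to its methyl group, to C3 and to C8, and the chlorine stands on the double bond C7-C5.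

The step drawn here, read from left to right, is a hetero-Diels-Alder reaction of a diene with a heterodienophile.

Where do the structures come from? The saddle point and the minima on both sides were optimised at B3LYP-D3(BJ)/def2-SVP in the gas phase. At the saddle point the reacting atoms C9, C7, C5, C8, N6 and C3 form a ring of six atoms, and the shape is exo. Every other level here is a single point on those same geometries.

Now you have two open questions. What does each other level do to the barrier? And what is the barrier at each level? The setting, unless another is named: electronic energy, B3LYP-D3(BJ)/def2-SVP, the gas phase, with a barrier measured from the separated molecules.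

Take the shifts now, one level after another. With B3LYP-D3(BJ)/def2-SVP as the reference, M06-2X/6-31G(d)//B3LYP-D3(BJ)/def2-SVP gives a barrier, counted from the separated molecules, that is 1.5 kcal/mol higher, in electronic energy in the gas phase. For the second single point, with B3LYP-D3(BJ)/def2-SVP as the reference, PBE0-D3(BJ)/def2-SVP//B3LYP-D3(BJ)/def2-SVP gives a barrier, counted from the separated molecules, that is 3.0 kcal/mol lower, in electronic energy in the gas phase. For the third single point, with B3LYP-D3(BJ)/def2-SVP as the reference, ωB97X-D/def2-SVP//B3LYP-D3(BJ)/def2-SVP gives a barrier, counted from the separated molecules, that is 3.1 kcal/mol higher, in electronic energy in the gas phase.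

And the barriers themselves? Level after level on the same structures (the saddle point and the minima on both sides, from B3LYP-D3(BJ)/def2-SVP), the barrier in electronic energy above the separated molecules in the gas phase reads 16.7 kcal/mol at B3LYP-D3(BJ)/def2-SVP, 18.2 kcal/mol at M06-2X/6-31G(d), 13.7 kcal/mol at PBE0-D3(BJ)/def2-SVP and 19.8 kcal/mol at ωB97X-D/def2-SVP.

Now turn to the whole step, from the separate molecules to the bicyclic product, and keep the same order of levels. The calculation assigns it a reaction energy that comes to -16.4 kcal/mol in electronic energy between the separate, relaxed molecules of the two sides at B3LYP-D3(BJ)/def2-SVP in the gas phase. Next comes a reaction energy that comes to -21.1 kcal/mol in electronic energy between the separate, relaxed molecules of the two sides at M06-2X/6-31G(d)//B3LYP-D3(BJ)/def2-SVP in the gas phase. Then you have a reaction energy that comes to -26.1 kcal/mol in electronic energy between the separate, relaxed molecules of the two sides at PBE0-D3(BJ)/def2-SVP//B3LYP-D3(BJ)/def2-SVP in the gas phase. The last entry is a reaction energy that comes to -23.6 kcal/mol in electronic energy between the separate, relaxed molecules of the two sides at ωB97X-D/def2-SVP//B3LYP-D3(BJ)/def2-SVP in the gas phase.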